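`CC(C)C[C:5]1=[C:7](C)[N:4](C)[C:1](=[O:9])[C:6]1=O`

The five-membered ring of the starting material holds two neighbouring carbonyl groups: C1, which carries O9 and is bonded to N4, and C6, which is bonded to C1 and C5. N4 bears a methyl group, C7 bears another, and C5 bears an isobutyl group, with C5 and C7 joined by the ring's double bond. The step as drawn is `CC(C)C[C:5]1=[C:7](C)[N:4](C)[C:1](=[O:9])[C:6]1=O>>CC(C)C[C:5](/[C:7](C)=[N:4]/C)=[C:6]=O.[C-:1]#[O+:9]`. As drawn, from left to right, this step is a loss of carbon monoxide from a pyrrole-2,3-dione to an imidoylketene. N4-C1 and C1-C6 break, so C1 departs with O9 as carbon monoxide. N4-C7 rises to a double bond, C6-C5 rises to a double bond, and C5-C7 drops to a single bond.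

The forecaster reasoned that two strong sigma bonds would be largely broken at the transition state. It reasoned that the amide bond among them would be reinforced by nitrogen donation. It argued that the compensating pi bonds and the triple bond of carbon monoxide would be only partly formed there. The forecaster thought the two neighbouring carbonyl groups in a small ring would weaken C1-C6 and lower the cost. On the whole step, the forecaster judged that the lost amide bond and ring conjugation would be only partly paid back by carbon monoxide and the conjugated product. It concluded that the step should lie uphill on the electronic surface.

The question now is how high the saddle point lies. Energies are given in electronic energy at ωB97M-V/def2-TZVP//B3LYP-D3(BJ)/def2-SVP in the gas phase, unless something else is named, and a barrier is counted from the reactant at its lowest located minimum. The calculation arrives at a barrier in electronic energy above the reactant at its lowest located minimum at ωB97M-V/def2-TZVP//B3LYP-D3(BJ)/def2-SVP in the gas phase that comes to 48.8 kcal/mol. The blind forecast of 40.0 kcal/mol for the barrier in electronic energy above the reactant at its lowest located minimum at ωB97M-V/def2-TZVP//B3LYP-D3(BJ)/def2-SVP in the gas phase lies 8.8 kcal/mol under the calculated value.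

The same saddle point can be quoted in other kinds of energy. Zero-point energy brings a barrier in electronic energy with zero-point energy above the reactant at its lowest located minimum at ωB97M-V/def2-TZVP//B3LYP-D3(BJ)/def2-SVP in the gas phase that comes to 45.3 kcal/mol. Enthalpy comes next, with a barrier in enthalpy above the reactant at its lowest located minimum at ωB97M-V/def2-TZVP//B3LYP-D3(BJ)/def2-SVP in the gas phase that comes to 46.1 kcal/mol. The free energy of activation is the free-energy difference between the saddle point and the reactant, the quantity that transition-state theory ties to a rate constant. The harmonic treatment yields a barrier in free energy (harmonic, 1 atm) above the reactant at its lowest located minimum at ωB97M-V/def2-TZVP//B3LYP-D3(BJ)/def2-SVP in the gas phase that comes to 44.1 kcal/mol. The treatment of low modes then brings a barrier in free energy (low modes after Grimme, 1 atm) above the reactant at its lowest located minimum at ωB97M-V/def2-TZVP//B3LYP-D3(BJ)/def2-SVP in the gas phase that comes to 44.4 kcal/mol. A change of standard state gives a barrier in free energy (harmonic, 1 M) above the reactant at its lowest located minimum at ωB97M-V/def2-TZVP//B3LYP-D3(BJ)/def2-SVP in the gas phase that comes to 44.1 kcal/mol. For the low-mode treatment, that change gives a barrier in free energy (low modes after Grimme, 1 M) above the reactant at its lowest located minimum at ωB97M-V/def2-TZVP//B3LYP-D3(BJ)/def2-SVP in the gas phase that comes to 44.4 kcal/mol.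

What remains is where the step leads. The path carries a reaction energy of 33.7 kcal/mol in electronic energy between the minima at the two ends of the path at ωB97M-V/def2-TZVP//B3LYP-D3(BJ)/def2-SVP in the gas phase. The same two minima show a reaction energy of 42.8 kcal/mol in electronic energy between the minima at the two ends of the path at B3LYP-D3(BJ)/def2-SVP in the gas phase. Separation yields a reaction energy of 34.4 kcal/mol in electronic energy between the separate, relaxed molecules of the two sides at ωB97M-V/def2-TZVP//B3LYP-D3(BJ)/def2-SVP in the gas phase. The blind forecast of 12.0 kcal/mol for the reaction energy in electronic energy between the separate, relaxed molecules of the two sides at ωB97M-V/def2-TZVP//B3LYP-D3(BJ)/def2-SVP in the gas phase lies 22.4 kcal/mol under the calculated value.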